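The groups on the reacting atoms can be read directly from the reaction as drawn: `C[C:8](=[O:2])[C:9](C1CCC1)=[C:4]=[O:10].C[CH:3]=[O:1]>>C[C:8]1=[C:9](C2CCC2)[C:4](=[O:10])[O:1][C@H:3](C)[O:2]1`. C8 bears a methyl group and the ketone oxygen O2, and C9 next to it bears the cyclobutyl group. C4, bonded to C9, is the ketene carbon and carries O10. In the aldehyde, C3 bears a methyl group and a hydrogen and is doubly bonded to O1.

The step drawn here, read from left to right, is a [4+2] cycloaddition of an alpha-oxoketene with a carbonyl compound to a 1,3-dioxin-4-one.

Two bonds form, O2-C3 and C4-O1. In the drawing, C8-C9 rises to a double bond, while O2-C8, C9-C4 and C3-O1 each drop to a single bond. The molecule on the right holds a six-membered ring.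

The forecaster reasoned that C4 would be strongly electrophilic, pulled on by O10 and the adjacent ketone. It thought that O1 would be the most nucleophilic site of the aldehyde, so it expected the contact of O1 with C4 to come first. The forecaster judged O2 to be a weak nucleophile and expected C3 to become strongly electrophilic only once O1 had begun to donate into the ketene. O2-C3 should therefore lag clearly behind C4-O1. The forecaster pictured a single transition state followed by a stretch in which closure at C3 would catch up, and it concluded that the path would run in two stages. The forecaster argued that this ketene should be reactive toward a carbonyl partner, and it guessed a barrier accordingly. At the transition state C4-O1 should be short while O2-C3 should still be long, and the forecaster concluded that the transition state would be central.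

Energies enter at this point, and barriers are counted from the complex of the two partners; unless something else is named they are given in electronic energy, in the gas phase, at B3LYP-D3(BJ)/def2-SVP. Charges are IAO charges and bond orders are Wiberg bond orders in the IAO basis. The pairs to follow are C4 with O1 and O2 with C3: at 2% of the stretch of the path in which the bonds change the electronic energy at B3LYP-D3(BJ)/def2-SVP in the gas phase is 7.9 kcal/mol above the complex of the two partners, with O2-C3 at 2.47 Å (bond order 0.05), C4-O1 at 2.42 Å (0.07).

Where does the transition state lie? The transition state lies at 32% of the stretch of the path in which the bonds change. The calculation assigns the saddle point an 11.9 kcal/mol barrier in electronic energy above the complex of the two partners at ωB97M-V/def2-TZVP//B3LYP-D3(BJ)/def2-SVP in the gas phase. The path itself has a 9.3 kcal/mol barrier in electronic energy above the complex of the two partners at B3LYP-D3(BJ)/def2-SVP in the gas phase. The blind forecast of 13.0 kcal/mol for the barrier in electronic energy above the complex of the two partners at B3LYP-D3(BJ)/def2-SVP in the gas phase came out 3.7 kcal/mol too high.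

How far the bond changes have come at that saddle point is the next matter: the blind forecast that the transition state would be central does not hold: judged by how far the bond changes have come at the transition state, 17% on average (under 40% early, over 60% late), the transition state is early; the per cent of the stretch says where it lies on the way, which is another measure.

Do C4-O1 and O2-C3 change together or one after the other? The blind forecast that C4-O1 would change before O2-C3 along the path has the numbers leaning in its favour: they put C4-O1 ahead, though not by enough on every measure for a firm call. In the calculation, C4-O1 is half changed at 59% of the stretch of the path in which the bonds change, and O2-C3 is half changed at 65% of that stretch.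

As for the form of the path, the blind forecast that the path would run in two stages does not hold: the path has a single stage.

Returning to the pairs C4 with O1 and O2 with C3, at 49% of the stretch of the path in which the bonds change the electronic energy at B3LYP-D3(BJ)/def2-SVP in the gas phase is 8.0 kcal/mol above the complex of the two partners, with O2-C3 at 2.08 Å (bond order 0.26), C4-O1 at 1.88 Å (0.38).

At 49% of that stretch the path is not yet at its end: the energy there lies 35.2 kcal/mol above the minimum at the product end of the path. The step has a reaction energy in electronic energy between the minima at the two ends of the path at B3LYP-D3(BJ)/def2-SVP in the gas phase that comes to -27.2 kcal/mol.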